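The step as drawn is `C[C:9](C)=[N+:6]=[N-:3].CCS(=O)(=O)[C:7]#[N:8]>>CCS(=O)(=O)[C:7]1=[N:8][N:3]=[N:6][C:9]1(C)C`. Two methyl groups sit on C9, which is doubly bonded to N6, and N6 carries N3 at the end of the chain. On the other side, C7 bears the ethylsulfonyl group and is triply bonded to N8.

The step drawn here, read from left to right, is a 1,3-dipolar cycloaddition of a diazo compound to a cyano group. Partner A is `C[C:9](C)=[N+:6]=[N-:3]`, which bears N3, N6 and C9, and partner B is `CCS(=O)(=O)[C:7]#[N:8]`, which bears C7 and N8.

Two new bonds have to form: C9-C7 forms, joining the carbon of partner A to the cyano carbon, and N3-N8 forms, joining the two nitrogen ends. A ring of five atoms closes, made of C7, N8, N3, N6 and C9. C9-N6 drops to a single bond, and C7-N8 is drawn triple on the left and double on the right. No bond has to break outright in the drawing.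

Four questions stay open. How long are the new bonds at the saddle point? Which partner gives electrons to the other? How high is the climb? Where does the step end?

The optimised saddle point has 2.12 Å for C9-C7 and 2.53 Å for N3-N8 at the transition state. In the ring of the product, the calculation has a C9-C7 distance of 1.51 Å at the product end of the path and an N3-N8 distance of 1.49 Å.

For the next question, bond orders are Wiberg bond orders in the IAO basis and charges are IAO charges, at B3LYP-D3(BJ)/def2-SVP. Which of the two new bonds has come further? C9-C7 stands at 34% of its change in bond order at the transition state, and N3-N8 stands at 16% of its change in bond order. At the transition state, N3-N8 is less advanced than C9-C7. What of the bonds already present in the partners? The same structure has a bond order of 1.20 for C9-N6 at the transition state, a bond order of 2.57 for C7-N8 and a bond order of 2.42 for N6-N3.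

Where does the saddle point lie between the two ends? The saddle point is early. The two forming bonds have made 25% of their change in bond order on average at the transition state, with a synchronicity of 0.64 at the transition state.

Which partner gives electrons? The orbitals offer two directions, and the gap from the HOMO of partner B to the LUMO of partner A at B3LYP-D3(BJ)/def2-SVP, 8.0 eV, is larger than the gap from the HOMO of partner A to the LUMO of partner B at B3LYP-D3(BJ)/def2-SVP, 4.2 eV. In the charges, partner A has given up 0.31 e of charge at the transition state, and partner B has taken up 0.31 e of charge at the transition state. For N8 of partner B, the calculation has a charge of -0.16 e on N8 at the reactant end of the path and a charge of -0.30 e on N8 at the transition state.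

How high is the climb? The level is ωB97M-V/def2-TZVP//B3LYP-D3(BJ)/def2-SVP in the gas phase, the energies are given in electronic energy and a barrier is counted from the separated molecules, unless something else is named. The calculation gives a barrier that comes to 1.3 kcal/mol in electronic energy above the separated molecules at ωB97M-V/def2-TZVP//B3LYP-D3(BJ)/def2-SVP in the gas phase. The step also has a second reference point, with a barrier that comes to 7.0 kcal/mol in electronic energy above the complex of the two partners at ωB97M-V/def2-TZVP//B3LYP-D3(BJ)/def2-SVP in the gas phase.

Where does the step end? The closing figure is a reaction energy that comes to -30.1 kcal/mol in electronic energy between the separate, relaxed molecules of the two sides at ωB97M-V/def2-TZVP//B3LYP-D3(BJ)/def2-SVP in the gas phase.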